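`C/[CH:5]=[S+:4]/[O-:3].FC(F)(F)[C:8]#[C:1]C(F)(F)F>>C[C@@H:5]1[S:4][O:3][C:1](C(F)(F)F)=[C:8]1C(F)(F)F`

`CC(C)/[CH:5]=[S+:4]/[O-:3].FC(F)(F)[C:8]#[C:1]C(F)(F)F>>CC(C)[C@@H:5]1[S:4][O:3][C:1](C(F)(F)F)=[C:8]1C(F)(F)F`

The two reactions shown share their class: either one, taken from left to right as drawn, is a 1,3-dipolar cycloaddition of a sulfine (a thiocarbonyl oxide) to an alkyne.

The alkyne is the same in the methyl member and the isopropyl member: C8 and C1 are joined by a triple bond, and each carries a trifluoromethyl group. The sulfine has the same core in both members: C5 is double-bonded to S4 and carries a hydrogen, O3 sits on S4, S4 is drawn with a positive charge and O3 with a negative one. Those two separate molecules make up the left-hand side of each reaction. The right-hand side is a single molecule, a five-membered ring that runs C5, S4, O3, C1, C8 and back to C5. Two new bonds close that ring: C5-C8 forms, and O3-C1 forms. C5-S4 drops to a single bond. C8-C1 is a triple bond on the left-hand side and a double bond on the right-hand side. The two formal charges are gone from the drawing, and no link between two atoms is gone. The one group that is changed is the group on C5: a methyl group in the methyl member, an isopropyl group in the isopropyl member. On the left-hand side it sits on the sulfine carbon C5, and on the right-hand side on the ring carbon C5. On both sides, then, it stands directly on an atom whose bonds change.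

Either member's reaction energy is a difference between the separate, relaxed molecules of the two sides: right-hand side less left-hand side; the structures of reactants and products were optimised once, in the gas phase, and both media use them; which member has the lower, that is the more negative, reaction energy is said only for differences above 1.0 kcal/mol; the level B3LYP-D3(BJ)/def2-SVP and electronic energy are common to the four reaction energies.

In the gas phase the methyl member shows a reaction energy of -71.8 kcal/mol, the isopropyl member one of -74.5 kcal/mol; the difference comes to 2.7 kcal/mol, and the lower value belongs to the isopropyl member.

In a conductor-like polarizable continuum model of toluene, -70.1 kcal/mol is computed as the reaction energy of the methyl member, -72.6 kcal/mol as that of the isopropyl member, so that the isopropyl member lies 2.5 kcal/mol lower.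

The difference, the isopropyl member's reaction energy less the methyl member's, is what a formal exchange would cost or give: the isopropyl member's reaction forwards together with the methyl member's backwards.

The methyl member's reaction energy shifts by +1.7 kcal/mol between the gas phase and the conductor-like model of toluene; the isopropyl member's shifts by +1.9 kcal/mol; the difference was -2.7 kcal/mol and becomes -2.5 kcal/mol: a change of 0.2 kcal/mol.

The count for this class covers 566 pairs built from 461 reactions: a reaction energy shifts by 2.5 kcal/mol in the median, a difference by 0.3 kcal/mol (sizes only); eight in ten differences change by 0.5 kcal/mol at most; a lower member is named in the gas phase in 435 pairs; in the conductor-like model of toluene that member stays lower in 422, gives way in none, and the call is too close in 13; that count includes this pair.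

On a further pair from this class, carry the difference in the gas phase over unchanged; eight times out of ten the difference in the conductor-like model of toluene lies within 0.5 kcal/mol of that; in 422 of the 435 ranked pairs the lower member stays the same; for a single reaction energy the median shift is 2.5 kcal/mol, two times the difference's 0.3 kcal/mol or more; the 0.5 kcal/mol reflects how the differences scatter, not how accurate the continuum model is.

This pair: a change of 0.2 kcal/mol in the difference, within the 0.5 kcal/mol that covers eight pairs in ten; in the gas phase as in the conductor-like model of toluene, the lower reaction energy belongs to the isopropyl member.

How often such an estimate holds was counted on some computed cases of the class; for further cases it may hold less often.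

A basis as small as def2-SVP describes oxidised sulfur poorly. For steps of this kind the more reliable ωB97M-V/def2-TZVP puts the gas-phase reaction energy about 12 kcal/mol higher than B3LYP-D3(BJ)/def2-SVP does.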